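What sits on the reacting atoms can be read straight off the drawn reaction, `C/[CH:7]=[C:3](/C)O[CH2:4][CH:6]=O>>C[C@@H:7]([CH:6]=O)[C@:3]1(C)O[CH2:4]1`. On the left, C7 bears a methyl group and a hydrogen and is double-bonded to C3. C3 bears the other methyl group and the ether oxygen, so these two carbons make up an enol ether. That oxygen is also bonded to the methylene carbon C4, and C4 is bonded to C6, the carbon of an aldehyde group. The whole molecule is an open chain. A class means here the same pattern of bonds that form, break or change their order, between the same elements; its members are steps of two public data sets, computed anew.

Note to self: the four reacting atoms are all carbons, C3, C4, C6 and C7. At the saddle point they form a ring of four atoms. The ether oxygen is bonded to C3 and C4 on both sides of the arrow, and the aldehyde oxygen stays on C6. Hydrogens stay put too: C7 keeps its one, C6 its aldehyde hydrogen, C4 its two. Now the bond changes. Two bonds form, C4-C3 and C6-C7. One bond breaks, C4-C6. C3-C7 drops to a single bond. New in the product, `C[C@@H:7]([CH:6]=O)[C@@:3]1(C)[CH2:4]O1`, is a three-membered ring of C3, C4 and the ether oxygen, an epoxide. C3 now bears its methyl group, both ring partners and C7. C7 now bears its methyl group, its hydrogen, C3 and the whole aldehyde group. As drawn, C3 and C7 are both stereocentres.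

Electronic energies in the gas phase, barriers from the minimum at the reactant end of the path; both levels on geometries from B3LYP-D3(BJ)/def2-SVP. Between B3LYP/def2-SVP and B3LYP-D3(BJ)/def2-SVP this step's barrier moves by -1.6 kcal/mol: from 66.8 kcal/mol to 65.2 kcal/mol. Among the 256 steps of its class computed alike the median move is -0.5 kcal/mol; between -1.8 kcal/mol and +0.2 kcal/mol lie eight of ten: this step lies inside that span. The class's median move, -0.5 kcal/mol, is small: what counts on a next step of this class computed alike is the allowance: the barrier at B3LYP/def2-SVP with the median added came within 1.3 kcal/mol of the barrier at B3LYP-D3(BJ)/def2-SVP in eight of ten or more of these steps. For this step the sum is 66.3 kcal/mol and the barrier at B3LYP-D3(BJ)/def2-SVP 65.2 kcal/mol: 1.1 kcal/mol apart, within the allowance; with nothing added the two barriers lie 1.6 kcal/mol apart; this step is one of the 256 steps counted.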